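`CC[C:2]#[N+:7][CH2-:5].C=CC[CH:8]=[CH2:9]>>C=CC[C@@H:8]1[CH2:5][N:7]=[C:2](CC)[CH2:9]1`

`CC[C:2]#[N+:7][CH2-:5].C[Se][CH:8]=[CH2:9]>>CC[C:2]1=[N:7][CH2:5][C@H:8]([Se]C)[CH2:9]1`

As drawn, from left to right, either reaction is a 1,3-dipolar cycloaddition of a nitrile ylide to an alkene.

Both members start from the same nitrile ylide and react through the same labelled atoms. The ylide carries an ethyl group on C2, a triple bond joins C2 to N7, and N7 is bonded to the methylene carbon C5; N7 bears the formal positive charge and C5 the formal negative one. The partner in each case is a terminal alkene, with its double bond between C8 and the unsubstituted methylene end C9. In both reactions two bonds form, C2-C9 and C5-C8, and no bond breaks as drawn. C9-C8 drops to a single bond, and the triple bond of the ylide appears as a double bond in the product. The one group that is changed stands on C8, an atom that gains a bond in the reaction. In the allyl member it is an allyl group, attached through its methylene carbon, and its own terminal double bond stays as drawn. In the methylseleno member it is a methylseleno group, attached to C8 through selenium. Each product is a five-membered cyclic imine whose ring holds one nitrogen and four carbons. The ethyl group remains on the imine carbon C2, and the changed group remains on C8, now a stereocentre.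

The geometries come from B3LYP-D3(BJ)/def2-SVP for both kinds of energy, the harmonic frequencies from the same level; all barriers here come from one level, B3LYP-D3(BJ)/def2-SVP, in the gas phase; two barriers that lie 1.0 kcal/mol or less apart count as too close to call; both members' barriers are counted from the separated molecules; 298.15 K and 1 atm, ideal gas, are the conditions of the free energies; from two separated molecules a barrier in free energy also counts the free motion that is lost when the two move as one at the saddle point, which the electronic energy leaves out.

In electronic energy one finds a barrier of 3.6 kcal/mol for the allyl member and of 2.3 kcal/mol for the methylseleno member; the gap is 1.3 kcal/mol, and the lower barrier is the methylseleno member's.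

The allyl member's barrier stands at 16.2 kcal/mol and the methylseleno member's at 14.7 kcal/mol in free energy, a gap of 1.5 kcal/mol with the methylseleno member as the lower.

The barriers move by +12.6 kcal/mol for the allyl member and by +12.4 kcal/mol for the methylseleno member between electronic energy and free energy; with its sign, as the methylseleno member's barrier less the allyl member's, the gap reads -1.3 kcal/mol and then -1.5 kcal/mol: a move of 0.2 kcal/mol.

For the 84 pairs counted in this class, which 96 reactions make up, a single barrier moves by a median of 13.1 kcal/mol, the gap of a pair by a median of 0.3 kcal/mol, signs left aside; eight of ten gaps stay within 0.7 kcal/mol; of the 57 pairs with a called gap in electronic energy the order is the same in free energy for 55, the other way round for none and too close to call for 2; the class's count takes in this pair too.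

As for a further pair of this class, the gap in electronic energy stands for the gap in free energy, give or take 0.7 kcal/mol in eight cases of ten; a barrier by itself moves by 13.1 kcal/mol in the median, at least twice as far as a gap (0.3 kcal/mol); the 0.7 kcal/mol comes from the spread of the gaps' moves and says nothing of the error of the harmonic treatment.

For this pair the gap's move is 0.2 kcal/mol: within the 0.7 kcal/mol that covers eight cases of ten; and the order stands: the lower barrier is the methylseleno member's in electronic energy and in free energy.

How often such an estimate holds was counted on some computed cases of the class; for further cases it may hold less often.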